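Notes on this step, for later. Read off the drawing first: `[N-:9]=[N+:6]=[O:2].Clc1ccc(C[C:8]#[CH:4])cc1>>Clc1ccc(C[c:8]2[n:9][n:6][o:2][cH:4]2)cc1`. C4 carries a hydrogen, and C8 carries a methylene group that leads to the chlorine-bearing benzene ring. In the other partner, O2 and N9 are the two ends of the chain, with N6 between them. The new bonds are O2-C4 and N9-C8, and the product ring holds five atoms: C4, C8, N9, N6 and O2.

As drawn, from left to right, this step is a 1,3-dipolar cycloaddition of nitrous oxide to an alkyne.

The forecaster reasoned that two electronegative ends and a stabilised cumulated chain would make this a reluctant dipole. It reasoned that bending the chain into position would cost a great deal of distortion energy. The forecaster judged that the frontier orbitals would pair poorly with those of the alkyne. The forecaster thought the methylene would insulate the ring from the triple bond. The forecaster expected all of this to push the barrier up.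

For the energy of the step, trading two pi bonds for two new ring bonds would ordinarily be strongly favourable. The forecaster argued that the weak nitrogen-oxygen bond and adjacent lone-pair repulsions would cut into that. The forecaster reasoned that losing the stabilisation of the free dipole would cut into it as well.

Now for numbers: what follows is electronic energy at ωB97M-V/def2-TZVP on geometries from B3LYP-D3(BJ)/def2-SVP in the gas phase, with each barrier counted from the separated molecules, wherever nothing else is named. The calculation gives a barrier that comes to 28.9 kcal/mol above the separated molecules, in electronic energy at ωB97M-V/def2-TZVP//B3LYP-D3(BJ)/def2-SVP in the gas phase. Concerning the climb, the blind forecast of 29.0 kcal/mol for the barrier in electronic energy above the separated molecules at ωB97M-V/def2-TZVP//B3LYP-D3(BJ)/def2-SVP in the gas phase turned out 0.1 kcal/mol too high, which counts as a hit.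

Switching the zero, the same saddle point shows a barrier that comes to 32.5 kcal/mol above the complex of the two partners, in electronic energy at ωB97M-V/def2-TZVP//B3LYP-D3(BJ)/def2-SVP in the gas phase. Counted from the complex of the two partners the barrier in electronic energy at B3LYP-D3(BJ)/def2-SVP in the gas phase is 4.9 kcal/mol higher than counted from the separated molecules. Keep basis-set superposition in mind: with a double-zeta basis, partners that sit close use each other's basis functions, so the complex and the saddle point both come out a few kcal/mol too low relative to the separated molecules.

Next question: what happens when the structures stay put and the method changes? Keeping the structures of the saddle point and of the minima on both sides as B3LYP-D3(BJ)/def2-SVP gave them, the barrier in electronic energy above the separated molecules in the gas phase is 23.6 kcal/mol at B3LYP-D3(BJ)/def2-SVP, 25.5 kcal/mol at B3LYP/6-31G(d), 29.3 kcal/mol at M06-2X/6-311+G(d,p), 27.5 kcal/mol at M06-2X/6-31G(d) and 28.9 kcal/mol at ωB97M-V/def2-TZVP. Each alternative can also be set against the level of the geometries. First, set against B3LYP-D3(BJ)/def2-SVP, B3LYP/6-31G(d)//B3LYP-D3(BJ)/def2-SVP raises the barrier, counted from the separated molecules, by 1.9 kcal/mol; both barriers are in electronic energy in the gas phase. Next, set against B3LYP-D3(BJ)/def2-SVP, M06-2X/6-31G(d)//B3LYP-D3(BJ)/def2-SVP raises the barrier, counted from the separated molecules, by 3.9 kcal/mol; both barriers are in electronic energy in the gas phase. And for the third, set against B3LYP-D3(BJ)/def2-SVP, M06-2X/6-311+G(d,p)//B3LYP-D3(BJ)/def2-SVP raises the barrier, counted from the separated molecules, by 5.7 kcal/mol; both barriers are in electronic energy in the gas phase.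

The continuum media come at the end of this list. At B3LYP-D3(BJ)/def2-SVP, in electronic energy, a conductor-like polarizable continuum model of acetonitrile in place of the gas phase raises the barrier, counted from the separated molecules, by 1.5 kcal/mol. With the second model of that solvent, at B3LYP-D3(BJ)/def2-SVP, in electronic energy, the SMD (solvation model based on density) continuum model of acetonitrile in place of the gas phase moves the barrier, counted from the separated molecules, by 0.4 kcal/mol: the two values count as about the same. Turning to the other solvent, at B3LYP-D3(BJ)/def2-SVP, in electronic energy, a conductor-like polarizable continuum model of toluene in place of the gas phase moves the barrier, counted from the separated molecules, by 0.9 kcal/mol: the two values count as about the same. Finally, at B3LYP-D3(BJ)/def2-SVP, in electronic energy, the SMD (solvation model based on density) continuum model of toluene in place of the gas phase moves the barrier, counted from the separated molecules, by 0.0 kcal/mol: the two values count as about the same.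

The step leads to `Clc1ccc(Cc2conn2)cc1`. The path closes with a -42.1 kcal/mol reaction energy between the minima at the two ends of the path, in electronic energy at ωB97M-V/def2-TZVP//B3LYP-D3(BJ)/def2-SVP in the gas phase. The geometries' own method has a -40.2 kcal/mol reaction energy between the minima at the two ends of the path, in electronic energy at B3LYP-D3(BJ)/def2-SVP in the gas phase. The free molecules give a -45.8 kcal/mol reaction energy between the separate, relaxed molecules of the two sides, in electronic energy at ωB97M-V/def2-TZVP//B3LYP-D3(BJ)/def2-SVP in the gas phase. The blind forecast of -22.0 kcal/mol for the reaction energy in electronic energy between the separate, relaxed molecules of the two sides at ωB97M-V/def2-TZVP//B3LYP-D3(BJ)/def2-SVP in the gas phase turned out 23.8 kcal/mol too high.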